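`FC(F)(F)C(F)(F)[CH2:5][CH2:6][O:8][CH:9]=[O:1]`

How large is the correction on this step, and what sign does it carry?

Let us start from the ring of six atoms in which the bonds change, H5, C5, C6, O8, C9 and O1, and write the step out with those labels: `FC(F)(F)C(F)(F)[CH2:5][CH2:6][O:8][CH:9]=[O:1]>>[OH:1][CH:9]=[O:8].FC(F)(F)C(F)(F)[CH:5]=[CH2:6]`.

The step drawn here, read from left to right, is an ester pyrolysis (syn elimination of an acid from a carboxylic or carbonic ester).

On the left stands one molecule, a formate ester whose alcohol part is a pentafluorobutyl chain. On the right stand two molecules, formic acid and a terminal alkene. In the ester, O1 is the carbonyl oxygen and C9 is the formyl carbon, which carries one hydrogen of its own and no carbon group. O8 links C9 to the methylene carbon C6. The neighbouring carbon C5 is a second methylene, H5 is one of its two hydrogens, and the pentafluoroethyl group stands on it. On the product side one bond is new: H5-O1, and O1 is the hydroxyl oxygen of the acid. Two bonds are gone: H5-C5 and C6-O8. C5-C6 rises to a double bond, with C6 as the methylene end of the alkene. O8-C9 rises to a double bond and C9-O1 drops to a single bond: O8, the bridging oxygen of the ester, is the carbonyl oxygen of formic acid.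

Throughout this class one molecule becomes two; a single level serves throughout, B3LYP-D3(BJ)/def2-SVP in the gas phase, for geometries and harmonic frequencies too; a reaction energy here is the product side's energy less the reactant side's, taken between the separate, relaxed molecules of the two sides; each species counts as an ideal gas at 1 atm, 298.15 K. For this step the calculation gives a reaction energy of 22.2 kcal/mol in electronic energy and of 7.1 kcal/mol in free energy: its correction is -15.1 kcal/mol. By itself the entropy term is -12.3 kcal/mol: each of the two products has translation and rotation of its own, where the one reactant had a single share; the remaining -2.8 kcal/mol of the correction comes from zero-point energy and thermal enthalpy. Class aside, over 8,144 computed steps in which one molecule becomes two, none larger than 24 non-hydrogen atoms, -15.1 kcal/mol is the median correction, and from -17.1 kcal/mol to -13.3 kcal/mol lie four in five; for a step whose class is not counted, that gives: electronic reaction energy less 15.1 kcal/mol, margin 2.0 kcal/mol. That margin comes from the steps counted, most of which lose a small molecule, and does not hold for every class: many steps that split a molecule take off about 18 kcal/mol. Within the class, over 226 counted steps, the correction has its median at -14.9 kcal/mol; -15.9 kcal/mol to -14.0 kcal/mol holds four of five; the step told here stands inside that range. The finer rule puts the reaction energy in free energy of a further step of the class at its electronic reaction energy less 14.9 kcal/mol, margin 1.0 kcal/mol (how far that range reaches from its median); what the margin covers is the correction's spread, not the error of a reaction energy. On this step the rule by the count of molecules gives 7.1 kcal/mol, which is the computed value to the tenth. With the class known, 22.2 kcal/mol less 14.9 kcal/mol comes to 7.3 kcal/mol, which leaves 0.2 kcal/mol to the computed 7.1 kcal/mol, inside the class's margin of 1.0 kcal/mol; of the two the rule by the count of molecules lands nearer.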